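Start with the groups on the reacting atoms, and keep the whole reaction in front of you: `[CH:8]#[N+:7][S-:1].c1cncc([C:6]2=[CH:4]CCC2)c1>>c1cncc([C@@:6]23CCC[C@@H:4]2[CH:8]=[N:7][S:1]3)c1`. As drawn, from left to right, this step is a 1,3-dipolar cycloaddition of a nitrile sulfide to an alkene.

Take the nitrile sulfide, `[CH:8]#[N+:7][S-:1]`. It is a chain of three heavy atoms: C8, N7, S1. What does C8 carry? One hydrogen, and a triple bond to N7. N7 bears the formal positive charge and S1 the formal negative charge, and S1 has no substituent beyond N7.

Now the alkene, `c1cncc([C:6]2=[CH:4]CCC2)c1`. Its double bond, C4-C6, lies inside a five-membered carbocycle, a cyclopentene closed by three methylene groups. What sits on C6? The pyridine ring, attached through the carbon meta to its nitrogen, and one of those methylene groups. And on C4? One hydrogen and the methylene group at the other end of the chain. You can read the difference straight off the drawing: C6 bears no hydrogen, and C4 bears one.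

Which bonds change? Two bonds form. C8-C4 forms between the two carbons that carry hydrogen, and S1-C6 forms between sulfur and the carbon that carries the pyridine ring. C4-C6 drops to a single bond, and C8-N7 drops to a double bond.

What is new in the product, `[CH:8]1=[N:7][S:1][C@:6]2(c3cccnc3)CCC[C@H:4]12`? A five-membered ring of S1, N7, C8, C4 and C6, fused to the carbocycle along C4-C6. C6 now bears sulfur and keeps the pyridine ring, with no hydrogen on it; C4 now bears C8 and keeps its hydrogen.

The geometries come from B3LYP-D3(BJ)/def2-SVP; the barriers, electronic energies in the gas phase, count from the separated molecules. Between B3LYP-D3(BJ)/def2-SVP and ωB97M-V/def2-TZVP this step's barrier moves by +6.4 kcal/mol: from 2.1 kcal/mol to 8.5 kcal/mol. Among the 462 steps of its class computed alike the median move is +5.1 kcal/mol; between +4.1 kcal/mol and +6.2 kcal/mol lie eight of ten: this step lies over the upper end of that span. The barrier at B3LYP-D3(BJ)/def2-SVP with the class's median added came within 1.1 kcal/mol of the barrier at ωB97M-V/def2-TZVP in eight of ten or more of these steps: allow for as much on a next step of the class. This step's own sum, 7.2 kcal/mol, misses its barrier at ωB97M-V/def2-TZVP by 1.3 kcal/mol: more than the allowance; without the median added the miss is 6.4 kcal/mol; this step is one of the 462 steps counted.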